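`Cc1ccc(C[S:7]C)cc1.C#C[CH2:3][Br:5]`

S7 sits between a methyl group and a methylene group that joins it to a benzene ring, and that ring carries a further methyl group para to the methylene. C3 in the other partner is a methylene carbon with Br5 on one side and a carbon-carbon triple bond on the other. The reaction as drawn is `Cc1ccc(C[S:7]C)cc1.C#C[CH2:3][Br:5]>>C#C[CH2:3][S@@+:7](C)Cc1ccc(C)cc1.[Br-:5]`.

The step drawn here, read from left to right, is a bimolecular alkylation of a sulfide by an alkyl halide to a sulfonium salt.

S7-C3 forms, so S7 ends up with three carbon groups and a formal positive charge. The three groups on S7 are all different: the methyl group, the methylene that leads to the ring, and C3. C3-Br5 breaks, so Br5 stands apart as a bromide ion. C3 is the one carbon whose bonding partners change: it exchanges Br5 for S7. Both partners are drawn uncharged, and the product side is a pair of ions. Every other bond stands as drawn on both sides.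

Now the path, read from the reactant end. The level is B3LYP-D3(BJ)/ma-def2-SVP (with p functions on hydrogen) in a conductor-like polarizable continuum model of acetonitrile and the energies are given in electronic energy, unless something else is named; a barrier is counted from the complex of the two partners; the geometries were optimised in that medium too. Bond orders are Wiberg bond orders in the IAO basis. The path has a single stage.

The atoms to look at are S7, C3 and Br5. In the calculation, at 23% of the stretch of the path in which the bonds change the electronic energy at B3LYP-D3(BJ)/ma-def2-SVP (with p functions on hydrogen) in a conductor-like polarizable continuum model of acetonitrile is 7.4 kcal/mol above the complex of the two partners, with S7-C3 at 2.84 Å (bond order 0.13), C3-Br5 at 2.31 Å (0.69).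

Where does the transition state lie? The transition state lies at 47% of the stretch of the path in which the bonds change.

How far have the two changing bonds come there, counted in bond order? The two forming and breaking bonds have made 46% of their change in bond order at the transition state, on average: by that measure (under 40% early, over 60% late) it is central; where it lies on the way, in per cent of the stretch, is another measure.

How high is the barrier? The calculation gives a barrier in electronic energy above the complex of the two partners at B3LYP-D3(BJ)/ma-def2-SVP (with p functions on hydrogen) in a conductor-like polarizable continuum model of acetonitrile that comes to 10.8 kcal/mol. Beside it stands a barrier in electronic energy above the complex of the two partners at ωB97M-V/def2-TZVP//B3LYP-D3(BJ)/ma-def2-SVP (with p functions on hydrogen) in a conductor-like polarizable continuum model of acetonitrile that comes to 19.2 kcal/mol.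

How do S7-C3 and C3-Br5 stand beyond the transition state? At 73% of the stretch of the path in which the bonds change the electronic energy at B3LYP-D3(BJ)/ma-def2-SVP (with p functions on hydrogen) in a conductor-like polarizable continuum model of acetonitrile is 6.5 kcal/mol above the complex of the two partners, with S7-C3 at 2.27 Å (bond order 0.63), C3-Br5 at 2.84 Å (0.15).

At 73% of that stretch the path is not yet at its end: the energy there lies 17.6 kcal/mol above the minimum at the product end of the path. The calculation has a reaction energy in electronic energy between the minima at the two ends of the path at B3LYP-D3(BJ)/ma-def2-SVP (with p functions on hydrogen) in a conductor-like polarizable continuum model of acetonitrile that comes to -11.1 kcal/mol.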